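The bonds at stake in `N#CC/C=[C:8]1/[CH2:7][C:5](=O)[O:9]1>>N#CCC=[C:8]=[O:9].O=[C:5]=[CH2:7]` are C7-C8 and C5-O9: both break, and none forms between atoms that were apart. The starting material is a small lactone built on a four-membered ring. Walking round that ring, the carbonyl carbon C5 is bonded to the methylene carbon C7 and to the ring oxygen O9, and both C7 and O9 are bonded to C8. C7 carries two hydrogens and no other group. C8 carries an exocyclic double bond to a carbon with one hydrogen, and that carbon bears a cyanomethyl group. As the ring comes apart, two ketenes leave. C7-C5 rises to a double bond, and C5 now bears double bonds to C7 and to its oxygen. O9-C8 rises to a double bond, and C8 now bears double bonds to O9 and to the carbon with the cyanomethyl group.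

We have computed 54 reactions of this reaction's class ourselves and counted them into a card (the numbers of one class's reactions, counted together); as drawn, each of them is a [2+2] cycloreversion of a 4-alkylidene beta-lactone to two ketenes; all of them start from a beta-lactone with no group at position 3 and an exocyclic double bond at position 4 whose outer carbon bears either one group or methyl and a second group, a 4-isopropylidene beta-lactone with one group at position 3, or a 4-methylene beta-lactone with methyl and a second group at position 3. Electronic energies throughout, at ωB97M-V/def2-TZVP//B3LYP-D3(BJ)/def2-SVP in the gas phase; barriers are measured from the minimum at the reactant end of the path. Half of the card's barriers lie under 49.7 kcal/mol, half over it; the middle eight tenths reach from 45.1 kcal/mol to 54.1 kcal/mol. With each member left out in turn, the median of the others misses its barrier by 2.6 kcal/mol on the mean and comes within two kcal/mol for 52% of them. Without this reaction in the count the card's median, its estimate, is 49.7 kcal/mol. Computed, this reaction's barrier comes to 46.5 kcal/mol. This reaction's barrier falls inside the span of eight of ten of the card's barriers. Estimate and calculation lie 3.2 kcal/mol apart, the estimate too high; on the mean the card errs by 2.6 kcal/mol, so this miss is the larger. At the saddle point, for C7-C8 eight of ten of the card's reactions have 1.61 Å to 1.77 Å, the card estimates 1.65 Å, and the calculation gives 1.63 Å; for C5-O9 eight of ten of the card's reactions have 2.32 Å to 2.46 Å, the card estimates 2.42 Å, and the calculation gives 2.41 Å.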